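`CC(=O)c1ccc(/[C:8](=[CH:1]/[CH:9]=[CH2:6])[CH:4]=[CH2:3])cc1`

What does swapping the 4-acetylphenyl group on C8 for a propyl group do to this ring closure?

The single change is the group on C8, and the rest of the two molecules is identical. With the 4-acetylphenyl group the reaction is drawn `CC(=O)c1ccc(/[C:8](=[CH:1]/[CH:9]=[CH2:6])[CH:4]=[CH2:3])cc1>>CC(=O)c1ccc([C:8]2=[CH:4][CH2:3][CH2:6][CH:9]=[CH:1]2)cc1`, and with the propyl group it is drawn `CCC/[C:8](=[CH:1]/[CH:9]=[CH2:6])[CH:4]=[CH2:3]>>CCC[C:8]1=[CH:4][CH2:3][CH2:6][CH:9]=[CH:1]1`.

Let us read the drawing patiently before any energy comes in. One new bond forms, C6-C3, between the two methylene ends of the open chain, and the product has a six-membered ring. C9-C1 and C8-C4 rise to double bonds, while C6-C9, C1-C8 and C4-C3 drop to single bonds.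

Now place the group. C8 is neither end of the new bond: one atom, C4, stands between it and C3, and two atoms, C1 and C9, stand between it and C6. C8 keeps all its neighbours, while its bonds C1-C8 and C8-C4 change between double and single.

That leaves three things to ask. How high is the barrier in each member? What charge sits on C6 and C3 at the transition state? Where does the step end?

Start with the barrier. The setting, unless another is named: electronic energy, ωB97M-V/def2-TZVP//B3LYP-D3(BJ)/def2-SVP, the gas phase, with a barrier measured from the reactant at its lowest located minimum. Taking the members in the order drawn, the calculation finds that from the 4-acetylphenyl member to the propyl member the barrier in electronic energy above the reactant at its lowest located minimum at ωB97M-V/def2-TZVP//B3LYP-D3(BJ)/def2-SVP in the gas phase goes up by 1.1 kcal/mol, from 29.2 kcal/mol to 30.3 kcal/mol.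

Next, look at the two transition states side by side. By bond order is meant the Wiberg bond order in the IAO basis, by charge the IAO charge, at B3LYP-D3(BJ)/def2-SVP. As for where each one stands on the path, the transition state is central in both members.

The new bond is the one to ask about, and its two atoms carry the charges in question. In the calculation, the two members are about the same in the charge on C6 and the charge on C3, all at the transition state.

The step ends at the product with its new ring, and the reaction energy in electronic energy between the reactant and the product, each at its lowest located minimum at ωB97M-V/def2-TZVP//B3LYP-D3(BJ)/def2-SVP in the gas phase for the 4-acetylphenyl member, -21.0 kcal/mol, and that for the propyl member, -20.7 kcal/mol, are about the same.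

Take one more look at the barriers, now with the energy from the geometry optimisation itself. The barrier in electronic energy above the reactant at its lowest located minimum at B3LYP-D3(BJ)/def2-SVP in the gas phase for the propyl member, 28.0 kcal/mol, is higher than that for the 4-acetylphenyl member, 26.6 kcal/mol.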